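`c1cc(-c2ccoc2)[n:4][c:2]([N:8]=[N+:1]=[N-:3])c1>>c1cc(-c2ccoc2)[n:4]2[n:3][n:1][n:8][c:2]2c1`

`O=[N+]([O-])c1cccc(-c2ccc[c:2]([N:8]=[N+:1]=[N-:3])[n:4]2)c1>>O=[N+]([O-])c1cccc(-c2ccc[c:2]3[n:8][n:1][n:3][n:4]23)c1`

Read from left to right, both reactions drawn here are of one class: each is an azide-tetrazole ring closure.

The 3-furyl member and the 3-nitrophenyl member share one working core: a pyridine ring with its ring nitrogen N4 and, on the neighbouring ring carbon C2, an azide. The azide is a chain of three nitrogens. N8 is bonded to C2, N1 is the middle atom with the formal plus charge, and N3 is the end atom with the formal minus charge. In both reactions one new bond forms, N4-N3, between the ring nitrogen and the end of the azide, and no bond breaks as drawn. This closes a five-membered ring of C2, N8, N1, N3 and N4. C2-N8 gains double-bond character, and the formal charges of the azide are gone from the drawn product.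

The one group that is changed stands on the other ring carbon bonded to N4, which places it next to an atom that gains a bond. In the 3-furyl member it is a furan ring, joined through a ring carbon that has no bond to the oxygen. In the 3-nitrophenyl member it is a benzene ring that carries a nitro group meta to the pyridine ring. Each product is a pyridine ring fused to a tetrazole, the two rings sharing C2 and N4, and the changed group stays on its carbon, untouched as drawn.

The numbers compared are electronic energies at B3LYP-D3(BJ)/def2-SVP; either member's barrier starts from the reactant at its lowest located minimum; which barrier is the lower is said only for gaps over 1.0 kcal/mol; no structure is optimised anew in the solvent model: the geometries are the gas-phase ones.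

The 3-furyl member comes to a barrier of 19.6 kcal/mol in the gas phase, the 3-nitrophenyl member to one of 21.4 kcal/mol: the 3-furyl member has the lower barrier, by 1.8 kcal/mol.

For the 3-furyl member the barrier in a conductor-like polarizable continuum model of acetonitrile is 18.7 kcal/mol, for the 3-nitrophenyl member it is 20.0 kcal/mol; the 3-furyl member's is the lower by 1.3 kcal/mol.

Going from the gas phase to the conductor-like model of acetonitrile, the barrier of the 3-furyl member moves by -0.9 kcal/mol, that of the 3-nitrophenyl member by -1.4 kcal/mol; the gap between the two, counted as the 3-nitrophenyl member's barrier less the 3-furyl member's, changes from +1.8 kcal/mol to +1.3 kcal/mol, by 0.5 kcal/mol.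

Taking the counted pairs of the class together, 424 pairs of 368 reactions, a single barrier moves by a median of 1.0 kcal/mol, the gap of a pair by a median of 0.3 kcal/mol, signs left aside; eight of ten gaps stay within 0.5 kcal/mol; among the 82 pairs with a called gap in the gas phase the order is the same in the conductor-like model of acetonitrile for 59, the other way round for none and too close to call for 23; the count takes in this pair too.

For a further pair of this class, the estimate of the gap in the conductor-like model of acetonitrile is the gap in the gas phase, to within 0.5 kcal/mol in eight cases of ten; the barriers themselves move at least twice as far: 1.0 kcal/mol in the median against 0.3 kcal/mol; how true the continuum model is lies outside these numbers.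

Worked on this pair: a move of 0.5 kcal/mol, within the allowance of 0.5 kcal/mol; and the order stands: the lower barrier is the 3-furyl member's in the gas phase and in the conductor-like model of acetonitrile.

How often such an estimate holds was counted on some computed cases of the class; for further cases it may hold less often.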